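Notes on this one, structures first: `COC[C:3]#[N+:9][S-:5].CC(C)(C)[C:4]#[CH:6]>>COC[c:3]1[n:9][s:5][c:4](C(C)(C)C)[cH:6]1`. On the left-hand molecule, C3 carries a methoxymethyl group: a methylene joined to C3, then the ether oxygen, then a methyl. C3 is bonded to N9, and N9 to S5, a chain of three atoms. S5 carries nothing further and bears the formal minus charge, while N9 in the middle bears the formal plus. On the other molecule, C4 carries a tert-butyl group, a quaternary carbon with three methyls, and C6 carries one hydrogen.

The step drawn here, read from left to right, is a 1,3-dipolar cycloaddition of a nitrile sulfide to an alkyne.

Now the bonds between the labelled atoms. C3 meets C6, the hydrogen-bearing carbon of the alkyne, and C3-C6 forms. S5 meets C4, the carbon with the tert-butyl group, and S5-C4 forms. So two new bonds link the two molecules, and no bond breaks. C3-N9 is drawn as a triple bond on the left and as a ring bond on the right. C6-C4 is likewise drawn as a triple bond on the left and as a ring bond on the right. The product, `COC[c:3]1[cH:6][c:4](C(C)(C)C)[s:5][n:9]1`, is a five-membered ring, an isothiazole, and the drawing has no formal charges left in it. New in it are the ring itself, with the methoxymethyl group on C3, and the tert-butyl carbon C4 now bonded to S5, with C6 keeping its hydrogen between C3 and C4.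

Electronic energies in the gas phase, barriers from the separated molecules; both levels on geometries from B3LYP-D3(BJ)/def2-SVP. This step's barrier is 10.6 kcal/mol at B3LYP/def2-SVP and 2.6 kcal/mol at B3LYP-D3(BJ)/def2-SVP: it moves by -8.0 kcal/mol. Among the 298 steps of its class computed alike the median move is -8.1 kcal/mol; between -10.0 kcal/mol and -6.1 kcal/mol lie eight of ten: this step lies inside that span. What to allow for on a next step of this class computed alike: 2.0 kcal/mol around the barrier at B3LYP/def2-SVP with the class's median added, as in eight of ten or more of these steps. Held against this step: the sum, 2.5 kcal/mol, lies 0.1 kcal/mol from the barrier at B3LYP-D3(BJ)/def2-SVP, 2.6 kcal/mol: inside the allowance.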